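Let us take this slowly, and start with what the forecaster had on the board and what it lacked. It had the two structures, the bonds that change, the level and the medium, and it had none of the calculation's numbers. We write the step as drawn: `O=C1CC[N+:9](=[CH2:2])[N-:4]1.N#CC[CH:5]=[CH2:8]>>N#CC[C@@H:5]1[CH2:2][N:9]2CCC(=O)[N:4]2[CH2:8]1`. As drawn, from left to right, this step is a 1,3-dipolar cycloaddition of an azomethine imine to an alkene. Partner A is `[CH2:2]=[N+:9]1CCC(=O)[N-:4]1`, which bears C2, N4 and N9, and partner B is `[CH2:8]=[CH:5]CC#N`, which bears C5 and C8.

We read the drawing together. Partner A is built on a five-membered ring with two adjacent nitrogens and a carbonyl group. N4 stands next to that carbonyl group and carries the formal negative charge. N9 carries the formal positive charge and is double-bonded to the methylene carbon C2. Partner B is a terminal alkene, C5 doubly bonded to C8, with the cyanomethyl group on C5. Across the arrow, C2-C5 forms and N4-C8 forms, so a new ring closes onto the old one. C2-N9 drops to a single bond, and C5-C8 drops to a single bond.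

Now we follow the forecaster from those structures alone. The forecaster reasoned that the cyanomethyl group would activate the alkene only weakly. The forecaster judged that the ring of partner A would pay little in distortion, and it expected partner B to offer no strong electronic driving force. The forecaster concluded that these two effects would fix the barrier above the complex of the two partners, and it wrote down one figure for it. It expected the filled orbital of partner A on N4 to meet the empty orbital of partner B on C8, and it reasoned that N4-C8 should therefore be the tighter contact. The substituent on C5 was thought to retard C2-C5, so that bond should stay noticeably longer. The forecaster concluded that such lengths would mark a central transition state, roughly midway between reactants and product.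

Now we turn to the calculation. The path runs in one stage. The endo saddle point carries a single imaginary frequency of 402i cm-1.

We begin on the carbon end, where the calculation places C2-C5 at 2.18 Å at the transition state. The forecast of 2.30 Å for C2-C5 was 0.12 Å too long, which counts as a hit. On the nitrogen end, the optimised structure has N4-C8 at 2.16 Å. The forecast of 2.15 Å for N4-C8 was 0.01 Å too short, which counts as a hit. We can set beside these the closed ring, with C2-C5 at 1.55 Å at the product end of the path and N4-C8 at 1.44 Å.

To say how far these bonds have come we need a scale, and the charges are IAO charges and the bond orders are of Wiberg's kind, in the IAO basis, at B3LYP-D3(BJ)/def2-SVP. The bond order of C2-C5 at the transition state, 0.40, and that of N4-C8, 0.35, are about the same. For the two bonds drawn double in the partners, the same structure carries a C2-N9 bond order of 1.36 at the transition state and a C5-C8 bond order of 1.50.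

Next we look at the motion across the saddle point. C2-C5 makes up 67% of the stretching of the two forming bonds in the imaginary mode, and N4-C8 makes up 33% of the stretching of the two forming bonds in the imaginary mode. Then we put the forming bonds on their own scale. C2-C5 has covered 41% of the way to its product bond order at the transition state, and N4-C8 has covered 36% of the way to its product bond order. On average the two forming bonds stand at 38% of their change in bond order. On the look of the saddle point, the blind forecast that the transition state would be central does not hold: this is an early transition state.

Now the energies. Energies are given in electronic energy at ωB97M-V/def2-TZVP//B3LYP-D3(BJ)/def2-SVP in the gas phase and a barrier is counted from the complex of the two partners, unless something else is named. What does it cost to bring each partner to its saddle-point geometry? Partner A carries an electronic distortion energy of partner A of 13.7 kcal/mol at B3LYP-D3(BJ)/def2-SVP in the gas phase. Partner B carries an electronic distortion energy of partner B of 11.2 kcal/mol at B3LYP-D3(BJ)/def2-SVP in the gas phase. In return comes an electronic interaction energy of -19.6 kcal/mol between the two distorted partners at the transition state at B3LYP-D3(BJ)/def2-SVP in the gas phase. Across the whole step we have a reaction energy that comes to -33.3 kcal/mol between the minima at the two ends of the path, in electronic energy at ωB97M-V/def2-TZVP//B3LYP-D3(BJ)/def2-SVP in the gas phase.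

How high is the climb itself? With the saddle point and the minima on both sides kept as optimised at B3LYP-D3(BJ)/def2-SVP, the barrier in electronic energy above the complex of the two partners in the gas phase comes to 18.9 kcal/mol at B3LYP-D3(BJ)/def2-SVP, 20.9 kcal/mol at B3LYP/6-31G(d), 21.7 kcal/mol at M06-2X/def2-TZVP, 21.9 kcal/mol at ωB97X-D/def2-TZVP and 21.1 kcal/mol at ωB97M-V/def2-TZVP. The blind forecast of 20.0 kcal/mol for the barrier in electronic energy above the complex of the two partners at ωB97M-V/def2-TZVP//B3LYP-D3(BJ)/def2-SVP in the gas phase was 1.1 kcal/mol too low, which counts as a hit.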